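The structure to follow is `Cc1cc(C(N)=O)[c:5]([NH:6][C:1]([C@@H:2]2C[C@H]2c2ccccc2)=[O:7])[cH:4]c1`. Begin at the methyl group on the benzene ring and cross the ring to the opposite carbon, C5, which carries N6. Of the ring carbons flanking C5, C4 holds a hydrogen, and the other holds a primary carboxamide group, its nitrogen bearing two hydrogens. N6 carries H6 and the acyl carbon C1, and C1 holds the carbonyl oxygen O7 and C2. C2 belongs to a cyclopropane ring, and the neighbouring carbon of that ring bears a phenyl group, with both of these ring carbons drawn as stereocentres. The step is a rotation about the bond from carbon to nitrogen in an N-aryl amide. The hinge is therefore C1-N6, with the carbonyl and cyclopropane at its acyl end and the substituted benzene ring and H6 at its nitrogen end. The source of energies and structures is a neural network potential named OrbMol v2. The drawing leaves several questions open. Which group faces O7 at each end of the path? Does the hinge stretch during the turn? Does N6 fold out of its plane? Does the benzene ring follow the motion, and what does the passage cost? C5 and H6 trade places: C5 is on the side of O7 in the starting form, H6 in the final form. The torsions trace this exchange. The torsion O7-C1-N6-H6 is about 180° in the starting form, 75° at the top of the barrier and about 25° in the final form. In the starting form the torsion O7-C1-N6-C5 is about 0°, at the top of the barrier -74°, in the final form about -170°. At the top of the barrier C5 and H6 straddle the carbonyl plane and lean toward O7. The bond lengths come next. C1-N6 runs from 1.37 Å in the starting form to 1.43 Å at the top of the barrier and to 1.38 Å in the final form. C1-O7 measures 1.20 Å at the top of the barrier, against 1.22 Å in the starting form and 1.22 Å in the final form. In the starting form C1-C2 is 1.49 Å, at the top of the barrier 1.48 Å, in the final form 1.49 Å. The folding question comes after them. The angle sum at N6 reads about 355° at the top of the barrier, against 360° in the starting form and 358° in the final form. Just one of the two paths over the top was calculated. C5-N6 turns as well on the way, and the twist about C5-N6 (zero when flat) reads about 25° at the top of the barrier, against about 15° in the starting form and about 35° in the final form. The measure is gas-phase electronic energy, from the starting minimum. The path begins with a climb of 16.9 kcal/mol to the saddle point. One initial conformer underlies the barrier. The second minimum sits 7.1 kcal/mol above the first. The energy profile also contains a return barrier of 9.8 kcal/mol. OrbMol v2 was trained to match ωB97M-V in def2-TZVPD.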